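`N#CC[N:6]=[N+:5]=[N-:7].C[C:9](C)=[CH:2]C1CCC1`

Exam question: what does "the barrier" of this step mean, given that one saddle point can be quoted as several different numbers, all correct?

The ring of five atoms in which the bonds change is N6, N5, N7, C2 and C9, in the reaction `N#CC[N:6]=[N+:5]=[N-:7].C[C:9](C)=[CH:2]C1CCC1>>C[C:9]1(C)[N:6](CC#N)[N:5]=[N:7][C@@H:2]1C1CCC1`. As drawn, from left to right, this step is a 1,3-dipolar cycloaddition of an azide to an alkene. N6 carries the cyanomethyl group, N5 is the middle nitrogen and N7 the terminal one. C9 carries two methyl groups; C2 carries one hydrogen and the cyclobutane ring. Two bonds form, N6-C9 and N7-C2. N6-N5 drops to a single bond. C9-C2 drops to a single bond.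

Three questions stand open. How high does the saddle point lie above the starting molecules? How far does that number move when the energy of the same structures is evaluated at other levels? Where does the step lead?

A barrier is a difference between two energies, and its number belongs to the way those energies are evaluated. The setting, unless another is named: electronic energy, ωB97M-V/def2-TZVP//B3LYP-D3(BJ)/def2-SVP, the gas phase, with a barrier measured from the separated molecules. The step has a barrier of 17.5 kcal/mol above the separated molecules, in electronic energy at ωB97M-V/def2-TZVP//B3LYP-D3(BJ)/def2-SVP in the gas phase.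

The structures now stay as they are, and only the method of evaluating them changes. Level after level on the same structures (the saddle point and the minima on both sides, from B3LYP-D3(BJ)/def2-SVP), the barrier in electronic energy above the separated molecules in the gas phase reads 11.0 kcal/mol at B3LYP-D3(BJ)/def2-SVP, 15.3 kcal/mol at B3LYP-D3(BJ)/def2-TZVP, 11.6 kcal/mol at PBE0-D3(BJ)/def2-SVP, 15.1 kcal/mol at ωB97X-D/def2-SVP and 17.5 kcal/mol at ωB97M-V/def2-TZVP. Each value can then be set against the one from the level that supplied the geometries. With B3LYP-D3(BJ)/def2-SVP as the reference, B3LYP-D3(BJ)/def2-TZVP//B3LYP-D3(BJ)/def2-SVP gives a barrier, counted from the separated molecules, that is 4.3 kcal/mol higher, in electronic energy in the gas phase. Next in the same comparison, with B3LYP-D3(BJ)/def2-SVP as the reference, PBE0-D3(BJ)/def2-SVP//B3LYP-D3(BJ)/def2-SVP moves the barrier, counted from the separated molecules, by no more than 0.6 kcal/mol, in electronic energy in the gas phase: the two values count as about the same. The last comparison runs the same way: with B3LYP-D3(BJ)/def2-SVP as the reference, ωB97X-D/def2-SVP//B3LYP-D3(BJ)/def2-SVP gives a barrier, counted from the separated molecules, that is 4.1 kcal/mol higher, in electronic energy in the gas phase.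

Last comes the end of the path. The product `C[C:9]1(C)[C@@H:2](C2CCC2)[N:7]=[N:5][N:6]1CC#N` holds a ring of five atoms as drawn: C9, N6, N5, N7 and C2. The path has a -23.6 kcal/mol reaction energy between the minima at the two ends of the path, in electronic energy at B3LYP-D3(BJ)/def2-SVP in the gas phase. It also has a -29.1 kcal/mol reaction energy between the minima at the two ends of the path, in electronic energy at ωB97M-V/def2-TZVP//B3LYP-D3(BJ)/def2-SVP in the gas phase.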